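The reaction drawn as `C[C:4]([CH:3]=[CH2:9])=[CH2:5].C1CC[C:2](=[S:1])C1>>C[C:4]1=[CH:3][CH2:9][S:1][C:2]2(CCCC2)[CH2:5]1` makes two bonds, C5-C2 and C9-S1. In the same step C2-S1 drops to a single bond, C5-C4 drops to a single bond, C3-C9 drops to a single bond, and C4-C3 rises to a double bond.

That is one of two ways to join these molecules. The diene `[CH2:9]=[CH:3][C:4](=[CH2:5])C` has a methylene carbon at each end, and the neighbours of these carbons differ: C5 is attached to C4, which carries the methyl group, and C9 is attached to C3, which carries none. The carbon-sulfur double bond of `[S:1]=[C:2]1CCCC1` has C2 and S1 at its two ends. Either end of the one molecule can therefore meet either end of the other, and the alternative pairing is `C[C:4]([CH:3]=[CH2:9])=[CH2:5].C1CC[C:2](=[S:1])C1>>C[C:4]1=[CH:3][CH2:9][C:2]2(CCCC2)[S:1][CH2:5]1`. There C9-C2 and C5-S1 form. C2-S1 drops to a single bond, C9-C3 drops to a single bond, C4-C5 drops to a single bond, and C3-C4 rises to a double bond.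

With the methyl group as the inner substituent, the path to `CC1=CCSC2(CCCC2)C1` goes by the name sulfur far from inner substituent, and the path to `CC1=CCC2(CCCC2)SC1` by the name sulfur near inner substituent. Each product holds a six-membered ring with one sulfur atom and one carbon-carbon double bond.

The open questions concern the way to these rings. How far apart are the reacting atoms at each transition state? Does one forming bond of a path run ahead of the other? How high is each barrier?

For the progress of the bonds, bond orders are Wiberg bond orders in the IAO basis, at B3LYP-D3(BJ)/def2-SVP. Where sulfur pairs with C9, the optimised structure shows lengths of 2.27 Å for C5-C2 and 2.53 Å for C9-S1 at the transition state of the sulfur far from inner substituent path. On the progress of this pair of bonds, at the transition state of the sulfur far from inner substituent path, C5-C2 and C9-S1 are about equally far along. Where sulfur pairs with C5, the optimised structure comes to lengths of 2.31 Å for C9-C2 and 2.48 Å for C5-S1 at the transition state of the sulfur near inner substituent path. For this pair, at the transition state of the sulfur near inner substituent path, C5-S1 and C9-C2 are about equally far along.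

Now the barriers. Unless something else is named, an energy here is an electronic energy at ωB97M-V/def2-TZVP on geometries from B3LYP-D3(BJ)/def2-SVP in the gas phase and a barrier is counted from the separated molecules. Set side by side in the calculation, the barrier in electronic energy above the separated molecules at ωB97M-V/def2-TZVP//B3LYP-D3(BJ)/def2-SVP in the gas phase on the sulfur far from inner substituent path, 16.4 kcal/mol, and that on the sulfur near inner substituent path, 16.9 kcal/mol, are about the same. Stated as a gap, the barrier in electronic energy above the separated molecules at ωB97M-V/def2-TZVP//B3LYP-D3(BJ)/def2-SVP in the gas phase of the sulfur near inner substituent path and that of the sulfur far from inner substituent path lie 0.5 kcal/mol apart, which counts as about the same. On this evidence, the sulfur far from inner substituent path and the sulfur near inner substituent path lie too close to name a winner.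

What of the two transition states themselves? The two paths are about the same in the mean share of their change in bond order that the two forming bonds have made and the synchronicity, all at the transition state. On their place along the reaction coordinate, the transition state is early in both paths. In each path one forming bond joins carbon to carbon and the other joins carbon to sulfur. The difference lies in which end of the diene takes which partner.

That difference stays in the products, where sulfur occupies different positions in the ring. For these two products, the reaction energy in electronic energy between the separate, relaxed molecules of the two sides at ωB97M-V/def2-TZVP//B3LYP-D3(BJ)/def2-SVP in the gas phase on the sulfur far from inner substituent path, -39.3 kcal/mol, and that on the sulfur near inner substituent path, -39.1 kcal/mol, are about the same. The calculation on the geometries supplies one further comparison of the two paths: the barrier in electronic energy above the separated molecules at B3LYP-D3(BJ)/def2-SVP in the gas phase on the sulfur far from inner substituent path, 9.9 kcal/mol, and that on the sulfur near inner substituent path, 10.2 kcal/mol, are about the same.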